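What the forecaster could see were the structures, the bonds that change, the level and the medium. No number of the calculation was open to it. The step as drawn is `COC(=O)[C:4]1=[C:9](Cl)[O:1][C:3](=[O:7])[C:6]1=[O:5]>>COC(=O)[C:4]([C:9](Cl)=[O:1])=[C:6]=[O:5].[C-:3]#[O+:7]`. The step drawn here, read from left to right, is a loss of carbon monoxide from a furan-2,3-dione to an alpha-oxoketene.

The reactant holds a five-membered ring. C4 carries the ester group and a double bond to C9, and C9 carries the chlorine and O1. O1 is bonded to C3, the carbonyl carbon that bears O7. C3 is bonded to C6, the carbonyl carbon that bears O5, and C6 closes the ring onto C4. Two bonds break, O1-C3 and C3-C6, and C3 leaves with O7 as carbon monoxide, with C3-O7 rising to a triple bond. C9 keeps O1, and O1-C9 rises to a double bond, which gives the acid chloride group. C4-C9 drops to a single bond and C6-C4 rises to a double bond, which gives the ketene unit of C4, C6 and O5. The chain left behind still carries the ester group on C4.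

The forecaster reasoned that the formation of so stable a diatomic would drive the step. The ester group on C4 should help the developing ketene by conjugation and should bring the barrier down somewhat. From these points the forecaster judged how high the barrier should be. The forecaster thought that O1-C3 would be the further broken of the two bonds at the saddle point. The forecaster assumed that the chlorine on C9 would help this cleavage, because O1-C9 should be eager to become a proper carbonyl. It argued that the oxygen would already be handing its electrons to C9, while the carbon-carbon bond would still hold the departing carbon near the ring. The bond between the two adjacent carbonyl carbons was thought to be weak and polarized. The transition state should sit near the middle of the path, with both bonds clearly stretched and neither gone.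

Now the calculation. The level is ωB97M-V/def2-TZVP//B3LYP-D3(BJ)/def2-SVP in the gas phase and the energies are given in enthalpy, unless something else is named; a barrier is counted from the reactant at its lowest located minimum. For the overall step the calculation gives a reaction energy in enthalpy between the separate, relaxed molecules of the two sides at ωB97M-V/def2-TZVP//B3LYP-D3(BJ)/def2-SVP in the gas phase that comes to -0.7 kcal/mol. The climb comes out as a 19.2 kcal/mol barrier in enthalpy above the reactant at its lowest located minimum at ωB97M-V/def2-TZVP//B3LYP-D3(BJ)/def2-SVP in the gas phase. The blind forecast of 29.0 kcal/mol for the barrier in enthalpy above the reactant at its lowest located minimum at ωB97M-V/def2-TZVP//B3LYP-D3(BJ)/def2-SVP in the gas phase came out 9.8 kcal/mol too high.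

The optimised saddle point has a single imaginary frequency of 285i cm-1, and the path runs in one stage. Of the stretching of the two breaking bonds in the imaginary mode, O1-C3 makes up 28%. The path starts from O1-C3 at 1.41 Å at the reactant end of the path and reaches O1-C3 at 2.10 Å at the transition state. The forecast of 2.05 Å for O1-C3 came out 0.05 Å too short, which counts as a hit. The other breaking bond starts from C3-C6 at 1.56 Å at the reactant end of the path and reaches C3-C6 at 2.00 Å at the transition state. The forecast of 1.78 Å for C3-C6 came out 0.22 Å too short.

The electronic picture of the same structure comes next. The charges are IAO charges and the bond orders are of Wiberg's kind, in the IAO basis, at B3LYP-D3(BJ)/def2-SVP. The two breaking bonds stand at a bond order of 0.21 for O1-C3 at the transition state and a bond order of 0.41 for C3-C6. Within the opening ring the calculation has a bond order of 1.66 for O1-C9, a bond order of 1.35 for C6-C4 and a bond order of 1.16 for C4-C9. Two carbon-oxygen bonds stand at a bond order of 2.42 for C3-O7 and a bond order of 1.97 for C6-O5.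

How far have the two breaking bonds come? O1-C3 stands at 78% of its change in bond order, and C3-C6 stands at 53% of its change in bond order. The two breaking bonds have made 65% of their change in bond order on average, with a synchronicity of 0.81 at the transition state. The blind forecast that the transition state would be central does not hold: this is a late transition state.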